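Start with what sits on the reacting atoms. The three-atom partner `[CH:2]#[N+:1][CH2-:4]` carries only hydrogens: C2 is a methine end, C4 a methylene end with the formal negative charge, and N1 between them bears the formal positive charge. The alkene `CC(=O)N[C:9](C)=[CH2:7]` is unevenly dressed. C7 is a plain methylene end, while C9 carries a methyl group and the nitrogen of an acetamido group. In the product `CC(=O)N[C@@:9]1(C)[CH:2]=[N:1][CH2:4][CH2:7]1` the bond C2-C9 forms and the bond C4-C7 forms, C9-C7 drops to a single bond, C2-N1 drops from a triple to a double bond, and C9 ends up with four non-hydrogen neighbours in a five-membered ring.

From the structures alone, the forecaster reasoned that the ylide is a high-energy, nucleophilic species that should add to almost any alkene over a low barrier. It reasoned that the acetamido nitrogen and the methyl group push electrons into the double bond, so the pairing would be mismatched and the barrier should sit somewhat above that of a plain alkene. The forecaster expected a further cost from bringing C2 up to the fully substituted C9. For the reaction energy, the forecaster argued that two new sigma bonds should replace weaker pi bonding, and that the lost enamide conjugation would take back only a small part of the release.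

Now the energies, and their convention: what follows is electronic energy at ωB97M-V/def2-TZVP on geometries from B3LYP-D3(BJ)/def2-SVP in the gas phase wherever nothing else is named, with each barrier counted from the separated molecules. The saddle point comes out with a 9.2 kcal/mol barrier in electronic energy above the separated molecules at ωB97M-V/def2-TZVP//B3LYP-D3(BJ)/def2-SVP in the gas phase. On the height of that climb, the blind forecast of 9.0 kcal/mol for the barrier in electronic energy above the separated molecules at ωB97M-V/def2-TZVP//B3LYP-D3(BJ)/def2-SVP in the gas phase lies 0.2 kcal/mol under the calculated value and counts as a hit. For the product side, the blind forecast of -62.0 kcal/mol for the reaction energy in electronic energy between the separate, relaxed molecules of the two sides at ωB97M-V/def2-TZVP//B3LYP-D3(BJ)/def2-SVP in the gas phase lies 11.5 kcal/mol over the calculated value.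

That barrier is one of several ways of quoting the same saddle point. Zero-point energy is the vibrational energy that a molecule keeps even in its lowest state. With it included, going from electronic energy to electronic energy with zero-point energy at B3LYP-D3(BJ)/def2-SVP in the gas phase raises the barrier, counted from the separated molecules, by 1.5 kcal/mol. Going from electronic energy to enthalpy at B3LYP-D3(BJ)/def2-SVP in the gas phase moves the barrier, counted from the separated molecules, by 0.8 kcal/mol, which counts as about the same. The next move is the one a chemist notices: going from electronic energy to free energy (harmonic, 1 atm) at B3LYP-D3(BJ)/def2-SVP in the gas phase raises the barrier, counted from the separated molecules, by 14.2 kcal/mol. With the soft vibrations handled differently, the saddle point stands at a 23.2 kcal/mol barrier in free energy (low modes after Grimme, 1 atm) above the separated molecules at ωB97M-V/def2-TZVP//B3LYP-D3(BJ)/def2-SVP in the gas phase. Changing the standard state leaves a 21.5 kcal/mol barrier in free energy (harmonic, 1 M) above the separated molecules at ωB97M-V/def2-TZVP//B3LYP-D3(BJ)/def2-SVP in the gas phase.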